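`Fc1ccccc1[C:1]#[N+:8][S-:6].C[CH:7]=[CH2:9]>>C[C@H:7]1[S:6][N:8]=[C:1](c2ccccc2F)[CH2:9]1`

`Fc1ccccc1[C:1]#[N+:8][S-:6].CS[CH:7]=[CH2:9]>>CS[C@H:7]1[S:6][N:8]=[C:1](c2ccccc2F)[CH2:9]1`

The pair shown is made of two reactions of a single class: each time, from left to right as drawn, a 1,3-dipolar cycloaddition of a nitrile sulfide to an alkene.

The single change between the two: a methyl group in the methyl member, a methylthio group in the methylthio member. On the left-hand side of each stands the same nitrile sulfide, drawn with a positive charge on N8 and a negative one on S6, its carbon C1 triple-bonded to N8 and carrying the fluorophenyl ring. Beside it stands the alkene, its double bond between C7 and C9: propene for the methyl member, methyl vinyl sulfide for the methylthio member. C9 is the unsubstituted methylene end. On the right-hand side of each stands one molecule, a five-membered ring running C7, S6, N8, C1, C9, with no formal charges. Two bonds are new there: C1-C9 and S6-C7. No bond is gone outright, but C1-N8 is drawn double on the right, and C9-C7 is drawn single. The changed group sits on C7 on both sides: on an alkene carbon at left, on a ring carbon bonded to S6 at right. That puts it directly on an atom whose bonds change. In the methylthio member, the group's own sulfur is the atom bonded to C7, and it is distinct from ring sulfur S6.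

Right-hand side less left-hand side, taken between the separate, relaxed molecules of the two sides: that is either member's reaction energy; only the level changes; the reaction energies stay electronic and in the gas phase; the structures of reactants and products were optimised once, at B3LYP-D3(BJ)/def2-SVP, and both levels use them; reaction energies are ranked with their signs, the more negative being the lower, and not ranked at 1.0 kcal/mol or less apart.

The methyl member's reaction energy at B3LYP-D3(BJ)/def2-SVP amounts to -45.8 kcal/mol, the methylthio member's to -45.1 kcal/mol; neither is named as the lower, since 0.7 kcal/mol is too close to call.

At ωB97M-V/def2-TZVP the reaction energy of the methyl member is -53.3 kcal/mol and that of the methylthio member -52.2 kcal/mol; the methyl member's reaction energy is the lower of the two, by 1.1 kcal/mol.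

On paper, the methylthio member's reaction forwards and the methyl member's backwards add up to an exchange, whose energy is the methylthio member's reaction energy less the methyl member's.

As the level changes, the methyl member's reaction energy shifts by -7.5 kcal/mol, the methylthio member's by -7.1 kcal/mol; that takes the difference from +0.7 kcal/mol to +1.1 kcal/mol: a change of 0.4 kcal/mol.

Within the class (1,131 counted pairs from 621 reactions), signs aside, the median is 7.4 kcal/mol for a reaction energy's shift and 0.5 kcal/mol for a difference's change, and 1.1 kcal/mol bounds the change in eight pairs out of ten; 879 pairs can be ranked at B3LYP-D3(BJ)/def2-SVP, and at ωB97M-V/def2-TZVP the ranking is unchanged in 798, reversed in none and lost, as too close, in 81; this pair is one of the pairs counted for the class.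

For one more pair from the class, the difference at ωB97M-V/def2-TZVP can be put equal to the one at B3LYP-D3(BJ)/def2-SVP, a rule that is off by 1.1 kcal/mol or less eight times out of ten; in 798 of the 879 ranked pairs the lower member stays the same; one reaction energy alone shifts by 7.4 kcal/mol in the median, at least double the 0.5 kcal/mol of a difference; what is measured is the change of level, not the error of either level.

The rule, applied to this pair, misses by 0.4 kcal/mol, within the 1.1 kcal/mol allowed; and a ranking is possible at ωB97M-V/def2-TZVP (the methyl member lower) but not at B3LYP-D3(BJ)/def2-SVP.

How often such an estimate holds was counted on some computed cases of the class; for further cases it may hold less often.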